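The question is which bonds change in `CCC[CH2:4][OH:3].FC(F)(F)[C:1](c1ccoc1)=[O:2]>>CCC[CH:4]=[O:3].FC(F)(F)[C@@H:1](c1ccoc1)[OH:2]`, how high the barrier stands and how the path runs from one end to the other.

C1 carries the trifluoromethyl group and a furan ring and is doubly bonded to O2. C4 carries a propyl chain and H4, and O3 on C4 carries H3. As drawn, from left to right, this step is an uncatalysed transfer of two hydrogens from an alcohol to a carbonyl group. Two bonds must form, H4-C1 and H3-O2, and two must break, H4-C4 and O3-H3. C4 and C1 are the carbons that exchange H4, and O3 and O2 are the oxygens that exchange H3. C4-O3 rises to a double bond and C1-O2 drops to a single bond. In the drawn products, C4 bears the propyl chain and doubly bonded O3, while C1 bears the former H4 and O2 with the former H3 on it.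

The forecaster reasoned that the trifluoromethyl group should make C1 unusually eager to accept H4. It expected the furan ring to offset this only in part. It judged that the propyl chain would give no special help in releasing H4 from C4. The forecaster thought that a transfer without metal or acid would cost energy, and that the electron-poor carbonyl group should lessen that cost. It expected one concerted event with one transition state and no intermediate. The breaking of H4-C4 was expected to run ahead of the forming of H4-C1. The forecaster judged the step close to thermoneutral or mildly favourable, so the transition state should sit roughly midway between the two ends.

For the numbers, the setting, unless another is named: electronic energy, B3LYP-D3(BJ)/def2-SVP, the gas phase, with a barrier measured from the complex of the two partners. Bond orders are Wiberg bond orders in the IAO basis.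

Follow the path from the reactant end by watching H4 between C4 and C1 and H3 between O3 and O2. 50% of the way along the stretch of the path in which the bonds change, the electronic energy at B3LYP-D3(BJ)/def2-SVP in the gas phase lies 22.0 kcal/mol above the complex of the two partners; H4-C1 measures 1.50 Å (bond order 0.26), H3-O2 measures 1.37 Å (0.24), H4-C4 measures 1.20 Å (0.66), O3-H3 measures 1.03 Å (0.63).

Where does the transition state lie? 58% of the stretch of the path in which the bonds change lies before the transition state. As for its character, the blind forecast that the transition state would be central holds: at the transition state the four forming and breaking bonds stand, on average, at 50% of their change in bond order; under 40% counts as early and over 60% as late, so it is central; the per cent of the stretch measures something else, the place on the way.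

How high does it stand? The climb comes out as a 31.2 kcal/mol barrier above the complex of the two partners, in electronic energy at ωB97M-V/def2-TZVP//B3LYP-D3(BJ)/def2-SVP in the gas phase. Beside it stands a 25.8 kcal/mol barrier above the complex of the two partners, in electronic energy at B3LYP-D3(BJ)/def2-SVP in the gas phase. The blind forecast of 38.0 kcal/mol for the barrier in electronic energy above the complex of the two partners at B3LYP-D3(BJ)/def2-SVP in the gas phase was 12.2 kcal/mol too high.

How does the path run as a whole? The blind forecast that the path would run in one stage holds: along the path the bonds change in one stage.

Do the bonds change together or one after the other? Along the path H3-O2 and H4-C1 change together. Along the path H4-C4 and O3-H3 change together.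

Now the two bonds at H4. The blind forecast that H4-C4 would change before H4-C1 along the path stays open: the calculation does not settle it.

Turn once more to H4 and H3. 97% of the way along the stretch of the path in which the bonds change, the electronic energy at B3LYP-D3(BJ)/def2-SVP in the gas phase lies 9.1 kcal/mol above the complex of the two partners; H4-C1 measures 1.11 Å (bond order 0.83), H3-O2 measures 0.98 Å (0.75), H4-C4 measures 1.77 Å (0.07), O3-H3 measures 1.65 Å (0.11). The point at 97% of that stretch is not the path's end: its energy stands 14.4 kcal/mol above the minimum at the product end of the path. The step comes out with a -5.3 kcal/mol reaction energy between the minima at the two ends of the path, in electronic energy at B3LYP-D3(BJ)/def2-SVP in the gas phase.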